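For the step `N=[C:1]=[NH:9].C=[C:7]=[CH:6][CH3:3]>>[H]/N=[C:1](\[C:7](=C)[CH:6]=[CH2:3])[NH2:9]`, which bonds change, and what margin does its barrier give for a further step of its class? The ring of the reacting atoms at the saddle point has six members: C1, C7, C6, C3, H3 and N9. The bonds that change in this step: a carbon-carbon bond forms, a hydrogen-nitrogen bond forms, a carbon-hydrogen bond breaks, a carbon-carbon single bond becomes a double bond, a carbon-carbon double bond becomes a single bond and a carbon-nitrogen double bond becomes a single bond; the members of its class, steps that start from two molecules, drawn from a public data set and recomputed here, share this pattern. Membership goes by the changing bonds and by which of them share an atom, not by what else the molecules bear; the largest member has 10 non-hydrogen atoms. One molecule, `N=[C:1]=[NH:9]`, is the parent carbodiimide: C1 stands between two nitrogens with a double bond to each, and N9 and the other nitrogen each bear one hydrogen. The other molecule, `C=[C:7]=[CH:6][CH3:3]`, is an allene with a methyl group at one end: C7 is its central carbon, doubly bonded to a terminal methylene carbon and to C6, and C6 bears one hydrogen and the methyl carbon C3. H3 is one of the three hydrogens on C3. The new bond C1-C7 joins the central carbons of the two molecules. C3-H3 breaks and N9-H3 forms in the same step, which moves H3 from the methyl end of the allene to the carbodiimide nitrogen. C7-C6 drops to a single bond, C6-C3 rises to a double bond and C1-N9 drops to a single bond. In the product `[H]/N=[C:1](/[NH2:9])[C:7](=C)[CH:6]=[CH2:3]`, N9 is an amino nitrogen with two hydrogens on C1, C7 bears C1, and C3 is a methylene end with two hydrogens. The two barriers told here count from the separated molecules; in this class two molecules meet at the saddle point; all at B3LYP-D3(BJ)/def2-SVP, geometries and harmonic frequencies too, as ideal gases at 298.15 K and 1 atm each. A Gibbs free energy of activation adds to the electronic barrier the changes in zero-point energy, thermal enthalpy and, times minus the temperature, entropy. This step's barrier is 33.1 kcal/mol in electronic energy and 44.8 kcal/mol in free energy: a correction of +11.7 kcal/mol. Two molecules become one unit at the saddle point, so free motion turns into vibration: the entropy term alone comes to +12.9 kcal/mol. In the 34 steps counted for this class the median correction is +11.7 kcal/mol, four in five from +10.7 kcal/mol to +12.2 kcal/mol; this step's correction lies inside that range. To estimate a further step of this class, add 11.7 kcal/mol to its electronic barrier and expect to be within 1.0 kcal/mol, as for at least four in five counted steps. Here: 44.8 kcal/mol by the sum, 44.8 kcal/mol by the calculation: 0.0 kcal/mol apart, inside the margin. With the geometries unchanged, a better level, ωB97M-V/def2-TZVP, gives this step an electronic barrier of 41.4 kcal/mol.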